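Which bonds are made and broken in `COC[C:1]([CH:3]=[CH2:5])=[N+:2]=[N-:9]>>COC[C:1]1=[CH:3][CH2:5][N:9]=[N:2]1`, and how far does the barrier of this step differ between two kinds of calculation?

C5-N9 is the one bond that forms, joining the terminal carbon C5 of the vinyl group to the terminal nitrogen N9 of the diazo group, and no bond breaks. C3-C1 rises to a double bond, and C5-C3 and C1-N2 each drop to a single bond. N2-N9 is drawn as a double bond on both sides of the arrow. As drawn, from left to right, this step is a 1,5-electrocyclisation of a vinyldiazo compound to a 3H-pyrazole.

The reactant `[CH2:5]=[CH:3][C:1](COC)=[N+:2]=[N-:9]` is an open chain. C1 bears three groups: the methoxymethyl group, the vinyl group through C3, and the diazo group through N2. Formal charges are drawn on the diazo group, plus on the inner nitrogen N2 and minus on the outer nitrogen N9. C3 carries one hydrogen and C5 carries two, and the vinyl group has no other substituent. The methoxymethyl group is attached to C1 through its methylene carbon, and its ether oxygen keeps both its bonds. The atoms N9, N2, C1, C3 and C5 make up a chain of five with N9 and C5 at its ends, so a bond between those ends closes a ring.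

The product `COC[C:1]1=[CH:3][CH2:5][N:9]=[N:2]1` is a five-membered ring of three carbons and two nitrogens, uncharged as drawn. New in it are C5-N9 and the ring double bond C3-C1. C5 is now a ring methylene bearing N9, C3 carries its one hydrogen, and C1 bears the methoxymethyl group.

On geometries from B3LYP-D3(BJ)/def2-SVP throughout: electronic energies in the gas phase, with barriers from the reactant at its lowest located minimum. At M06-2X/def2-TZVP this step's barrier is 28.7 kcal/mol, at ωB97M-V/def2-TZVP 25.4 kcal/mol: a move by -3.3 kcal/mol. Of its class 54 steps are computed alike: for them that move has a median of -3.4 kcal/mol, and eight of ten lie between -3.8 kcal/mol and -3.0 kcal/mol: this step lies inside that span. In eight of ten or more of these steps the class's median, added to the barrier at M06-2X/def2-TZVP, gave the barrier at ωB97M-V/def2-TZVP to within 0.4 kcal/mol: on a next step of the class computed alike allow for that much. On this step itself 28.7 kcal/mol with the median added gives 25.3 kcal/mol, 0.1 kcal/mol from the 25.4 kcal/mol at ωB97M-V/def2-TZVP: within that allowance.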